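What did the forecaster have to go on? Only the drawn structures, the list of changing bonds and the method to be used; no length, no energy and no bond order from any calculation. The reactants are `C=[NH:4]` and `C[CH:3](C)[CH2:7]N`, the products `C[CH2:3]C` and `C=[N:4][CH2:7]N`.

What can anyone read off these drawings? C3-C7 breaks and N4-H4 breaks. C3-H4 forms and C7-N4 forms. C3 carries two methyl groups, and C7 carries the amino group. The reacting atoms C3, C7, N4 and H4 make a ring of four atoms at the transition state.

How did the forecaster arrive at a barrier? The forecaster pictured an exchange of two sigma bonds within that small ring. It reasoned that orbital overlap in such an arrangement would be poor. It thought that the carbon-carbon bond would be the most reluctant of the four to stretch, and that it would offer nothing to ease the exchange. The forecaster concluded that the barrier should stand well above those of ordinary organic reactions.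

How did it place the transition state? The forecaster reasoned that the bond bookkeeping should come out close to thermoneutral. It therefore expected a central transition state, and it expected both breaking bonds to be stretched substantially. The hydrogen was expected to be shared between N4 and C3.

The saddle point and the energies are the RGD1 data set's: electronic energies at B3LYP-D3/TZVP in the gas phase, each side as the set optimised it, each molecule on its own. The set assigned the saddle point to this reaction with a trained classifier and reports no path followed from it at a DFT level. Bond orders (Wiberg, IAO basis) and IAO charges are ours, at B3LYP-D3(BJ)/def2-SVP on the set's geometries.

How long are the two breaking bonds at the saddle point? The optimised structure has a C3-C7 distance of 2.43 Å at the transition state. On this carbon-carbon length, the forecast of 2.20 Å for C3-C7 is 0.23 Å shorter than the calculated value. The hydrogen sits between its two partners, with an N4-H4 distance of 1.47 Å and a C3-H4 distance of 1.31 Å. The forecast of 1.35 Å for N4-H4 is 0.12 Å shorter than the calculated value and counts as a hit.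

Where is the fourth bond? In the same structure the calculation finds a C7-N4 distance of 2.87 Å, with a bond order of 0.12 for C7-N4.

How far has each bond come in bond order? For the breaking pair, C3-C7 has made 73% of its change in bond order, and N4-H4 has made 60% of its change in bond order. For the forming pair, C3-H4 has made 55% of its change in bond order, and C7-N4 has made 12% of its change in bond order. By this measure, the guess that the carbon-carbon bond would be the most reluctant to stretch does not hold: C3-C7 has come the furthest. Across the set, the four forming and breaking bonds have made 50% of their change in bond order on average. As to the place of the saddle point between the two sides: the blind forecast that the transition state would be central holds: this is a central transition state.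

How do the two sides compare in energy? The products give a reaction energy of -0.3 kcal/mol. For the back reaction there is a reverse barrier above the separate products that comes to 78.0 kcal/mol.

How high is the forward climb? The computed saddle point means a 77.7 kcal/mol barrier above the separate reactants. Set beside that number, the blind forecast of 80.0 kcal/mol for the barrier lies 2.3 kcal/mol over the calculated value.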